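The bonds to be made and broken stand in `O=[C:7]=[CH2:8].CS[CH:5]=[C:6]=O>>CS[C@H:5]1[C:7](=O)[CH2:8][C:6]1=O`: C8-C6 and C7-C5 form, and nothing breaks outright. C8-C7 drops to a single bond, and C5-C6 drops to a single bond. As drawn, from left to right, this step is a [2+2] cycloaddition of two ketenes to a cyclobutane-1,3-dione. The new bond C8-C6 joins the methylene end of the unsubstituted ketene to the carbonyl carbon of the sulfur-substituted one. The new bond C7-C5 joins the carbonyl carbon of the unsubstituted ketene to the carbon that bears the methylthio group. The product `CS[CH:5]1[C:7](=O)[CH2:8][C:6]1=O` is a ring of four carbon atoms. Its carbonyl groups stand on C7 and C6, the methylthio group stands on C5, and C8 remains a methylene carbon.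

How high is the saddle point between the two separated ketenes and this ring? And is that height one number, or does it depend on how the energy of one and the same structure is evaluated? Quoting any barrier requires a convention: unless something else is named, an energy here is an electronic energy at ωB97M-V/def2-TZVP on geometries from B3LYP-D3(BJ)/def2-SVP in the gas phase, and a barrier is counted from the separated molecules. The calculation finds for this step a barrier of 18.9 kcal/mol in electronic energy above the separated molecules at ωB97M-V/def2-TZVP//B3LYP-D3(BJ)/def2-SVP in the gas phase.

That is one quotation of the barrier. The structures can stay fixed while the method that evaluates them changes, and the next question is what each method then returns. On the geometries optimised at B3LYP-D3(BJ)/def2-SVP, the saddle point's and those of the minima on both sides, the barrier in electronic energy above the separated molecules in the gas phase comes to 13.1 kcal/mol at B3LYP-D3(BJ)/def2-SVP, 15.4 kcal/mol at B3LYP-D3(BJ)/def2-TZVP, 15.7 kcal/mol at M06-2X/6-31G(d) and 18.9 kcal/mol at ωB97M-V/def2-TZVP. The natural reference is the level that produced the geometries, and the remaining comparisons are counted from it, one at a time. In electronic energy in the gas phase, the change from B3LYP-D3(BJ)/def2-SVP to B3LYP-D3(BJ)/def2-TZVP//B3LYP-D3(BJ)/def2-SVP raises the barrier, counted from the separated molecules, by 2.3 kcal/mol. Likewise, in electronic energy in the gas phase, the change from B3LYP-D3(BJ)/def2-SVP to M06-2X/6-31G(d)//B3LYP-D3(BJ)/def2-SVP raises the barrier, counted from the separated molecules, by 2.6 kcal/mol.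

Where does the step lead? The step has a -20.3 kcal/mol reaction energy in electronic energy between the minima at the two ends of the path at B3LYP-D3(BJ)/def2-SVP in the gas phase. It has a -21.0 kcal/mol reaction energy in electronic energy between the minima at the two ends of the path at ωB97M-V/def2-TZVP//B3LYP-D3(BJ)/def2-SVP in the gas phase.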